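The reaction as drawn, `Clc1c[c:1](=[O:8])[nH:9]o1.[OH2:2]>>Clc1c[c:1]([OH:8])[n:9]o1.[OH2:2]`, has a ring on its left in which C1 carries O8 as a carbonyl oxygen, and N9, the ring neighbour of C1, carries H9. On its other side N9 is bonded to the ring oxygen, and the chlorine stands on the ring carbon next to that oxygen. The second molecule is water, with H2 as one of the two hydrogens on O2.

Partner A is `[O:8]=[c:1]1cc(Cl)o[nH:9]1`, which bears C1, H9, O8 and N9, and partner B is `[OH2:2]`, which bears O2 and H2. The step drawn here, read from left to right, is a tautomerisation by a 1,3-proton shift over one relay molecule.

Which bonds have to change? H9 has to leave N9 and end on O2, while H2 has to leave O2 and end on O8. H9-O2 and O8-H2 form; H9-N9 and O2-H2 break. In the ring, C1-O8 drops to a single bond and C1-N9 rises to a double bond.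

Which way does charge move between the two partners? On the orbital side, the gap from the HOMO of partner B to the LUMO of partner A at B3LYP-D3(BJ)/ma-def2-SVP (with p functions on hydrogen), 7.4 eV, is smaller than the gap from the HOMO of partner A to the LUMO of partner B at B3LYP-D3(BJ)/ma-def2-SVP (with p functions on hydrogen), 8.6 eV. The charges are IAO charges and the bond orders are of Wiberg's kind, in the IAO basis, at B3LYP-D3(BJ)/ma-def2-SVP (with p functions on hydrogen). In the calculation, partner B has given up 0.20 e of charge at the transition state. The relay oxygen itself carries -0.76 e on O2 at the reactant end of the path and -0.57 e on O2 at the transition state.

What do the four bonds look like at the saddle point? The optimised structure has 1.15 Å for H9-O2 and 1.53 Å for O8-H2 and 1.37 Å for H9-N9 and 1.06 Å for O2-H2. The two bonds that break begin with H9-N9 measuring 1.03 Å at the reactant end of the path and O2-H2 measuring 0.98 Å.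

How far has each bond come in terms of bond order? For the hydrogen H9, H9-O2 has made 55% of its change in bond order at the transition state, and H9-N9 has made 53% of its change in bond order. For the hydrogen H2, O8-H2 has made 24% of its change in bond order, and O2-H2 has made 25% of its change in bond order. Along the path O8-H2 and O2-H2 change together.

Where between the two ends does this structure lie? The four forming and breaking bonds have made 40% of their change in bond order on average at the transition state, and the step has a synchronicity of 0.75 at the transition state. The path has a single stage, and this is an early transition state.

That leaves the energies. Energies are given in free energy (low modes after Grimme, 1 atm) at ωB97M-V/def2-TZVP//B3LYP-D3(BJ)/ma-def2-SVP (with p functions on hydrogen) in a conductor-like polarizable continuum model of water and a barrier is counted from the complex of the two partners, unless something else is named; the geometries were optimised in that medium too.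

How high is the climb to this structure? The calculation gives a 13.4 kcal/mol barrier in free energy (low modes after Grimme, 1 atm) above the complex of the two partners at ωB97M-V/def2-TZVP//B3LYP-D3(BJ)/ma-def2-SVP (with p functions on hydrogen) in a conductor-like polarizable continuum model of water.

And where does the step end? Its last figure is a reaction energy of -3.8 kcal/mol in free energy (low modes after Grimme, 1 atm) between the minima at the two ends of the path at ωB97M-V/def2-TZVP//B3LYP-D3(BJ)/ma-def2-SVP (with p functions on hydrogen) in a conductor-like polarizable continuum model of water.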